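Two bonds to track in `CCC(=O)[C:3]1=[CH:7]CCC[C@H:4]1[N:2]=[N+:6]=[N-:8]>>CCC(=O)[C:3]1=[CH:4]CCC[C@@H:7]1[N:8]=[N+:6]=[N-:2]`: N8-C7 forms, N2-C4 breaks. The reactant carries the azide chain on the ring carbon C4, bonded through N2, and N8 is the terminal atom of that chain. In the product the chain hangs on C7 through N8, and N2 is the terminal atom. The carbocycle has six atoms as drawn. The ketone side chain stays on C3 throughout. In the carbon part, C3-C7 drops to a single bond and C4-C3 rises to a double bond.

As drawn, from left to right, this step is a [3,3]-sigmatropic shift of an allylic azide (Winstein rearrangement). The two sides of this step are mirror images of one molecule, which a drawing without stereo marks does not show: the step is degenerate.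

Open questions for later me: how high is the saddle point above the reactant? Is that one number, or several, once the kind of energy, the level and the medium are varied? And where does the step end up?

Fix the convention now: the level is ωB97M-V/def2-TZVP//B3LYP-D3(BJ)/def2-SVP in the gas phase and the energies are given in electronic energy, unless something else is named; a barrier is counted from the reactant at its lowest located minimum. Start from the bare electronic energy: the calculation finds a barrier of 26.8 kcal/mol in electronic energy above the reactant at its lowest located minimum at ωB97M-V/def2-TZVP//B3LYP-D3(BJ)/def2-SVP in the gas phase for the saddle point. Next on the ladder of energy kinds, with zero-point energy included, the step has a barrier of 25.7 kcal/mol in electronic energy with zero-point energy above the reactant at its lowest located minimum at ωB97M-V/def2-TZVP//B3LYP-D3(BJ)/def2-SVP in the gas phase.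

The enthalpy of activation is the enthalpy of the saddle point minus the enthalpy of the reactant, each being the electronic energy plus zero-point and thermal corrections. This saddle point comes with a barrier of 25.3 kcal/mol in enthalpy above the reactant at its lowest located minimum at ωB97M-V/def2-TZVP//B3LYP-D3(BJ)/def2-SVP in the gas phase. Free energy is the next kind, and the harmonic treatment brings a barrier of 27.2 kcal/mol in free energy (harmonic, 1 atm) above the reactant at its lowest located minimum at ωB97M-V/def2-TZVP//B3LYP-D3(BJ)/def2-SVP in the gas phase. With the low modes handled by the other scheme, the step has a barrier of 26.4 kcal/mol in free energy (low modes after Grimme, 1 atm) above the reactant at its lowest located minimum at ωB97M-V/def2-TZVP//B3LYP-D3(BJ)/def2-SVP in the gas phase. Then the standard state: the harmonic treatment goes with a barrier of 27.2 kcal/mol in free energy (harmonic, 1 M) above the reactant at its lowest located minimum at ωB97M-V/def2-TZVP//B3LYP-D3(BJ)/def2-SVP in the gas phase. The low-mode treatment goes with a barrier of 26.4 kcal/mol in free energy (low modes after Grimme, 1 M) above the reactant at its lowest located minimum at ωB97M-V/def2-TZVP//B3LYP-D3(BJ)/def2-SVP in the gas phase.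

Now keep the structures and swap the method used for the energy. On the geometries optimised at B3LYP-D3(BJ)/def2-SVP, the saddle point's and those of the minima on both sides, the barrier in electronic energy above the reactant at its lowest located minimum in the gas phase comes to 24.6 kcal/mol at B3LYP-D3(BJ)/def2-SVP, 21.8 kcal/mol at B3LYP-D3(BJ)/6-31G(d), 22.4 kcal/mol at B3LYP-D3(BJ)/def2-TZVP, 28.6 kcal/mol at ωB97X-D/def2-TZVP and 26.8 kcal/mol at ωB97M-V/def2-TZVP. These notes also need each shift against the level of the geometry. Shift by shift, in electronic energy in the gas phase, the change from B3LYP-D3(BJ)/def2-SVP to B3LYP-D3(BJ)/6-31G(d)//B3LYP-D3(BJ)/def2-SVP lowers the barrier, counted from the reactant at its lowest located minimum, by 2.8 kcal/mol. Staying with that functional, in electronic energy in the gas phase, the change from B3LYP-D3(BJ)/def2-SVP to B3LYP-D3(BJ)/def2-TZVP//B3LYP-D3(BJ)/def2-SVP lowers the barrier, counted from the reactant at its lowest located minimum, by 2.2 kcal/mol. Changing the functional as well, in electronic energy in the gas phase, the change from B3LYP-D3(BJ)/def2-SVP to ωB97X-D/def2-TZVP//B3LYP-D3(BJ)/def2-SVP raises the barrier, counted from the reactant at its lowest located minimum, by 4.0 kcal/mol.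

Solvent goes last, with two continuum treatments for each of two solvents. For the one solvent, going from the gas phase to a conductor-like polarizable continuum model of acetonitrile at B3LYP-D3(BJ)/def2-SVP, in electronic energy, lowers the barrier, counted from the reactant at its lowest located minimum, by 1.7 kcal/mol, while going from the gas phase to the SMD (solvation model based on density) continuum model of acetonitrile at B3LYP-D3(BJ)/def2-SVP, in electronic energy, lowers the barrier, counted from the reactant at its lowest located minimum, by 2.2 kcal/mol. For the other, going from the gas phase to a conductor-like polarizable continuum model of toluene at B3LYP-D3(BJ)/def2-SVP, in electronic energy, moves the barrier, counted from the reactant at its lowest located minimum, by 0.9 kcal/mol, which counts as about the same, while going from the gas phase to the SMD (solvation model based on density) continuum model of toluene at B3LYP-D3(BJ)/def2-SVP, in electronic energy, lowers the barrier, counted from the reactant at its lowest located minimum, by 1.2 kcal/mol.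

That leaves the last question, where the step lands. The step carries a -0.9 kcal/mol reaction energy in electronic energy between the minima at the two ends of the path at B3LYP-D3(BJ)/def2-SVP in the gas phase. It shows a -1.1 kcal/mol reaction energy in electronic energy between the minima at the two ends of the path at ωB97M-V/def2-TZVP//B3LYP-D3(BJ)/def2-SVP in the gas phase.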